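`CC(=O)/[CH:2]=[N+:8](/C)[O-:1].Br[C:4]#[CH:5]>>CC(=O)[C@H:2]1[N:8](C)[O:1][CH:5]=[C:4]1Br`

`CC(=O)/[CH:2]=[N+:8](/C)[O-:1].CO[C:4]#[CH:5]>>CO[C:4]1=[CH:5][O:1][N:8](C)[C@@H:2]1C(C)=O`

Read from left to right, both reactions drawn here are of one class: each is a 1,3-dipolar cycloaddition of a nitrone to an alkyne.

What stays the same in both reactions is the nitrone: C2 carries a hydrogen and an acetyl group and is double-bonded to N8, N8 carries a methyl group and a formal positive charge, and O1, bonded to N8, carries a formal negative charge. Also the same is the kind of partner, a terminal alkyne whose triple bond joins C4 to C5, with a hydrogen on C5. In the bromo member and the methoxy member alike, two bonds form: C2-C4 closes between the carbon end of the nitrone and C4, and O1-C5 closes between its oxygen and C5. No bond is drawn as breaking. C2-N8 drops to a single bond, and C4-C5 passes from a triple to a double bond. The one group that is changed stands on C4: a bromine atom in the bromo member, and a methoxy group, bonded through its oxygen, in the methoxy member. C4 is itself an atom of the new bond C2-C4. Each product has a ring of five atoms, O1, N8, C2, C4 and C5, with the double bond C4-C5, the acetyl group on C2, the methyl group on N8 and the changed group on C4.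

Electronic energy and the gas phase apply to every barrier here; two barriers that lie 1.0 kcal/mol or less apart count as too close to call; both levels use one set of geometries, optimised at B3LYP-D3(BJ)/def2-SVP; the two barriers have the same kind of zero: the separated molecules.

The barriers at B3LYP-D3(BJ)/def2-SVP are 8.6 kcal/mol for the bromo member and 9.9 kcal/mol for the methoxy member: the bromo member has the lower barrier, by 1.3 kcal/mol.

At ωB97M-V/def2-TZVP, the bromo member has a barrier of 12.5 kcal/mol and the methoxy member one of 13.6 kcal/mol; the bromo member's is the lower by 1.1 kcal/mol.

The bromo member's barrier moves by +3.9 kcal/mol from B3LYP-D3(BJ)/def2-SVP to ωB97M-V/def2-TZVP, the methoxy member's by +3.7 kcal/mol; the gap, the methoxy member's barrier less the bromo member's, goes from +1.3 kcal/mol to +1.1 kcal/mol: a move of 0.2 kcal/mol.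

Across 326 counted pairs of 329 reactions in this class, 4.8 kcal/mol is the median size of a barrier's move and 0.5 kcal/mol that of a gap's; eight of ten gaps move by 0.9 kcal/mol or less; of the 221 pairs whose gap is called at B3LYP-D3(BJ)/def2-SVP, the order at ωB97M-V/def2-TZVP is the same in 181, the reverse in 1 and too close to call in 39; the count takes in this pair too.

Should a further pair of this class come up, take the gap at B3LYP-D3(BJ)/def2-SVP as the estimate of the gap at ωB97M-V/def2-TZVP, usually to within 0.9 kcal/mol; against a gap's 0.5 kcal/mol, a barrier's own median move is 4.8 kcal/mol: twice as much or more; what is counted is what the change of level does to a pair's gap, not the error of either level.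

The gap of this pair moves by 0.2 kcal/mol, which lies within the 0.9 kcal/mol that covers eight cases of ten; the pair's order holds: the bromo member has the lower barrier at B3LYP-D3(BJ)/def2-SVP and at ωB97M-V/def2-TZVP.

How often such an estimate holds was counted on some computed cases of the class; for further cases it may hold less often.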